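`COCc1cccc([C:8]2=[CH:7][C:5](=[O:10])[C:3](=[O:1])[O:6]2)c1`

O6-C3 and C3-C5 are the two bonds that have to break in `COCc1cccc([C:8]2=[CH:7][C:5](=[O:10])[C:3](=[O:1])[O:6]2)c1>>COCc1cccc([C:8]([CH:7]=[C:5]=[O:10])=[O:6])c1.[C-:3]#[O+:1]`, and no new connection between atoms is needed anywhere. Start with the left side. The reactant `COCc1cccc([C:8]2=[CH:7][C:5](=[O:10])[C:3](=[O:1])[O:6]2)c1` holds a five-membered ring made of C8, C7, C5, C3 and O6: four carbons and one oxygen. C8 carries the aryl group, a benzene ring with a methoxymethyl group meta to the point of attachment. C7 is the one ring carbon with a hydrogen, and a double bond joins it to C8. C5 and C3 are neighbouring carbonyl carbons, bearing O10 and O1. O6 closes the ring by joining C3 to C8, so C3 and O6 form an ester link inside the ring.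

Now follow the electrons around the ring. C3 is tied into the ring by exactly two bonds, and both of them go in this step. C3 departs with O1 as carbon monoxide, `[C-:3]#[O+:1]`. C3-O1 rises to a triple bond. O6 is left with C8 as its one neighbour, and O6-C8 rises to a double bond. C8 thereby becomes a ketone carbon that still bears the aryl group. C7-C8 drops to a single bond. C5-C7 rises to a double bond, and O10 stays drawn as the oxygen on C5, so C5 ends up as the central carbon of a ketene. The organic product is `COCc1cccc([C:8](=[O:6])[CH:7]=[C:5]=[O:10])c1`, an open chain running from the aryl ketone through C7 to that ketene carbon. The five-membered ring is gone, and one molecule has become two. No bond of the aryl group or of the methoxymethyl group changes.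

What does it cost to reach the saddle point on the way from this ring to the two fragments?

Energies are electronic, at B3LYP-D3(BJ)/def2-SVP; the barrier is counted from the minimum at the reactant end of the path; each number in a solvent rests on single points at the gas-phase geometries and is set against the gas phase; 0.5 kcal/mol or less counts as about the same. The calculation finds a barrier of 28.5 kcal/mol in the gas phase for this loss of carbon monoxide from the ring. In acetonitrile the conductor-like model raises the barrier by 3.5 kcal/mol and SMD raises it by 4.7 kcal/mol. In toluene the conductor-like model raises the barrier by 1.9 kcal/mol and SMD raises it by 3.0 kcal/mol. Acetonitrile leaves the barrier 1.6 kcal/mol above where toluene leaves it, both in the conductor-like model. The charges are IAO charges. The labelled atoms are the ring carbons C3, C5, C7 and C8, the ring oxygen O6 and the carbonyl oxygens O1 and O10; at them O6-C3 and C3-C5 break, O6-C8 and C5-C7 rise to double bonds, C7-C8 drops to a single bond and C3-O1 rises to a triple bond. Signs aside, the labelled atoms bear about as much charge at the transition state as at the reactant end of the path. In every 100 steps computed alike whose labelled atoms bear about as much charge, signs aside, at the transition state, acetonitrile in the conductor-like model lowers the barrier in 46, raises it in 18 and leaves it about the same in 36: this step belongs to the 18 with the higher barrier; in SMD acetonitrile raises this step's barrier.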